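The reactant `C=[CH:5][CH2:8][NH:9][CH:1]=O` is a chain. C5 is one end of a terminal carbon-carbon double bond and carries the methylene carbon C8. C8 is bonded to the nitrogen N9, which bears one hydrogen, and N9 is bonded to the formyl carbon C1 with its double-bonded oxygen. The products are `[NH:9]=[CH2:8]` and `C=[CH:5][CH:1]=O`.

Which bonds must change to get there? The formyl carbon has to move from nitrogen to the vinyl carbon: C1-C5 forms, and N9-C1 breaks. The methylene group has to leave the vinyl carbon, which means that C8-C5 breaks. C8-N9, drawn single in the reactant, rises to a double bond in the imine. The four atoms C1, N9, C8 and C5 make up the ring of reacting atoms at the transition state.

What would one expect from the structures alone? The forecaster reasoned that the double bond at C5 would attack the formyl carbon C1 as nucleophile on electrophile. It expected C1-C5 to shorten at the outset, and it expected N9-C1 to weaken and give way only in response. The forecaster thought that C8-C5 would stretch decisively only once the formyl transfer had gone a long way, so that the path should show a second stage behind its single transition state. The forecaster argued that the reorganisation through a four-atom ring and an energetically costly reaction should put the transition state late. On the same reasoning the barrier was expected to be of the size that belongs to thermal fragmentations under forcing conditions.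

Two conventions are needed to follow the path. For the energies, energies are given in electronic energy at B3LYP-D3(BJ)/def2-SVP in the gas phase, unless something else is named, and a barrier is counted from the minimum at the reactant end of the path. For the bonds, bond orders are Wiberg bond orders in the IAO basis.

Where do the three bonds of the ring stand on the way up? The things to look at are the distance between the formyl carbon and the vinyl carbon and the two bonds that hold the methylene and nitrogen atoms in the chain: 26% into the stretch of the path in which the bonds change, the electronic energy at B3LYP-D3(BJ)/def2-SVP in the gas phase stands at 57.5 kcal/mol above the minimum at the reactant end of the path; C1-C5 is 2.10 Å long (bond order 0.12), C8-C5 is 1.68 Å long (0.91), N9-C1 is 1.48 Å long (0.94).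

Where is the top? According to the calculation, the transition state lies at 55% of the stretch of the path in which the bonds change. On its position, the blind forecast that the transition state would be late does not hold: judged by how far the bond changes have come, the transition state is central.

How high is it? The climb comes out as a 95.0 kcal/mol barrier in electronic energy above the minimum at the reactant end of the path at B3LYP-D3(BJ)/def2-SVP in the gas phase. A single-point energy on the same geometries yields a 95.9 kcal/mol barrier in electronic energy above the minimum at the reactant end of the path at ωB97M-V/def2-TZVP//B3LYP-D3(BJ)/def2-SVP in the gas phase. Set against the first of these, the blind forecast of 58.0 kcal/mol for the barrier in electronic energy above the minimum at the reactant end of the path at B3LYP-D3(BJ)/def2-SVP in the gas phase lies 37.0 kcal/mol under the calculated value.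

What does the molecule look like beyond the top? The same three distances are worth reading again, now on the product side: 74% into the stretch of the path in which the bonds change, the electronic energy at B3LYP-D3(BJ)/def2-SVP in the gas phase stands at 79.6 kcal/mol above the minimum at the reactant end of the path; C1-C5 is 1.60 Å long (bond order 0.89), C8-C5 is 2.17 Å long (0.14), N9-C1 is 1.87 Å long (0.33).

Does any bond wait for another? C1-C5 is half changed at 50% of the stretch of the path in which the bonds change, and N9-C1 is half changed at 56% of that stretch. Regarding the sequence of these two, the blind forecast that C1-C5 would change before N9-C1 along the path has the numbers leaning in its favour: they put C1-C5 ahead, though not by enough on every measure for a firm call.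

Is there a separate later phase for the carbon-carbon cleavage? For that bond, C8-C5 is half changed at 51% of the stretch of the path in which the bonds change. The blind forecast that the path would run in two stages does not hold: the path has a single stage.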